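The question: in the step `[H]/N=[C:8](/C)[CH2:2]/[C:6](C)=[N:3]/O>>[H]/N=[C:8](/C)[N:3](O)[C:6](C)=[CH2:2]`, which bonds change between which atoms, and how high is the barrier? Methyl groups sit on two of the reacting atoms, C6 and C8. C8 also carries an imine group, a doubly bonded nitrogen that bears one hydrogen. C6 carries the doubly bonded N3, and N3 bears a hydroxyl group, so that C6 and N3 belong to an oxime. C2 is a methylene group that stands between C6 and C8, with a single bond to each and two hydrogens of its own. Its class: steps of two public data sets, computed anew, in which bonds between the same elements form, break and change their order in the same pattern. The reactant `[H]/N=[C:8](/C)[CH2:2]/[C:6](C)=[N:3]/O` is an open chain of five carbon atoms with a methyl group at each end, and its imine carbon C8 and oxime carbon C6 are linked through C2 alone.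

In this step the C2-C8 bond breaks and the C8-N3 bond forms, so C8 leaves C2 and binds to the oxime nitrogen, taking its methyl group and its imine group with it. The C6-N3 bond drops to a single bond, and the C2-C6 bond rises to a double bond. At the saddle point the reacting atoms C2, C6, N3 and C8 form a ring of four atoms. The hydroxyl group stays on N3, the imine group stays on C8, each methyl group stays on its carbon, and every hydrogen stays on its atom. What is new in the product `[H]/N=[C:8](/C)[N:3](O)[C:6](=[CH2:2])C` is N3 with three single bonds, to the hydroxyl oxygen, to C6 and to C8, and a methylene end at C2.

Geometries from B3LYP-D3(BJ)/def2-SVP; on them electronic energies in the gas phase, barriers from the minimum at the reactant end of the path. At M06-2X/def2-TZVP this step's barrier is 72.3 kcal/mol, at ωB97M-V/def2-TZVP 72.2 kcal/mol: a move by -0.1 kcal/mol. Eight of ten of the 282 steps of its class computed alike show a move between -0.8 kcal/mol and +1.0 kcal/mol, with a median of -0.1 kcal/mol: this step lies inside that span. A small median move, -0.1 kcal/mol: what counts on a next step of this class computed alike is the allowance, 1.1 kcal/mol around the barrier at M06-2X/def2-TZVP with the median added: it held in eight of ten or more of these steps. On this step itself 72.3 kcal/mol with the median added gives 72.2 kcal/mol, 0.0 kcal/mol from the 72.2 kcal/mol at ωB97M-V/def2-TZVP: within that allowance; taken as it is, the barrier at M06-2X/def2-TZVP misses that at ωB97M-V/def2-TZVP by 0.1 kcal/mol; this step is one of the 282 steps counted.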